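The question: what is the barrier of the step `CCCC(=O)[N:3]=[S@:6](C)[CH2:4][C:7](C)=[CH2:8]>>CCCC(=O)[N:3]([CH2:8][C:7](C)=[CH2:4])[S:6]C`, and how does the number depend on the level of theory and the medium in which it is quoted?

The bond C8-N3 has to be made and the bond C4-S6 has to be broken. On the left, C4 is a methylene group bound to S6, C7 carries a methyl group, and C8 is the terminal methylene group of the double bond. On the right, C8 is bound to N3 and C4 is the terminal carbon, so the allyl unit is attached through its opposite end. C7-C4 rises to a double bond and C8-C7 drops to a single bond. S6 keeps its methyl group and stays bonded to N3, which keeps its butanoyl group, and the double link drawn between these two atoms is single on the right.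

The step drawn here, read from left to right, is a [2,3] rearrangement of an allyl sulfilimine to an N-allyl sulfenamide.

Three things are open. How high does the saddle point lie? How far does that number move when the same structures are taken to other levels? Does a continuum medium move it?

Energies are given in electronic energy at ωB97M-V/def2-TZVP//B3LYP-D3(BJ)/def2-SVP in the gas phase and a barrier is counted from the reactant at its lowest located minimum, unless something else is named. For this saddle point the calculation finds a barrier of 27.3 kcal/mol above the reactant at its lowest located minimum, in electronic energy at ωB97M-V/def2-TZVP//B3LYP-D3(BJ)/def2-SVP in the gas phase.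

Now the geometries stay as they are and the energy method changes. One set of structures, the saddle point and the minima on both sides as optimised at B3LYP-D3(BJ)/def2-SVP, gives a barrier in electronic energy above the reactant at its lowest located minimum in the gas phase of 17.2 kcal/mol at B3LYP-D3(BJ)/def2-SVP, 23.7 kcal/mol at M06-2X/6-31G(d), 23.5 kcal/mol at PBE0-D3(BJ)/def2-TZVP, 23.7 kcal/mol at ωB97X-D/6-311+G(d,p) and 27.3 kcal/mol at ωB97M-V/def2-TZVP.

How far does each remaining level stand from the one that supplied the geometries? In the first comparison, with B3LYP-D3(BJ)/def2-SVP as the reference, M06-2X/6-31G(d)//B3LYP-D3(BJ)/def2-SVP gives a barrier, counted from the reactant at its lowest located minimum, that is 6.5 kcal/mol higher, in electronic energy in the gas phase. In the second, with B3LYP-D3(BJ)/def2-SVP as the reference, PBE0-D3(BJ)/def2-TZVP//B3LYP-D3(BJ)/def2-SVP gives a barrier, counted from the reactant at its lowest located minimum, that is 6.3 kcal/mol higher, in electronic energy in the gas phase. In the third, with B3LYP-D3(BJ)/def2-SVP as the reference, ωB97X-D/6-311+G(d,p)//B3LYP-D3(BJ)/def2-SVP gives a barrier, counted from the reactant at its lowest located minimum, that is 6.5 kcal/mol higher, in electronic energy in the gas phase.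

The continuum media come next, with four treatments to go through. With the first, the barrier, counted from the reactant at its lowest located minimum, rises by 1.2 kcal/mol on the way from the gas phase into a conductor-like polarizable continuum model of acetonitrile, at B3LYP-D3(BJ)/def2-SVP, in electronic energy. With the second, the barrier, counted from the reactant at its lowest located minimum, moves by 0.4 kcal/mol on the way from the gas phase into the SMD (solvation model based on density) continuum model of acetonitrile, at B3LYP-D3(BJ)/def2-SVP, in electronic energy: the two values count as about the same. With the third, the barrier, counted from the reactant at its lowest located minimum, moves by 0.7 kcal/mol on the way from the gas phase into a conductor-like polarizable continuum model of toluene, at B3LYP-D3(BJ)/def2-SVP, in electronic energy: the two values count as about the same. With the fourth, the barrier, counted from the reactant at its lowest located minimum, moves by 0.4 kcal/mol on the way from the gas phase into the SMD (solvation model based on density) continuum model of toluene, at B3LYP-D3(BJ)/def2-SVP, in electronic energy: the two values count as about the same.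

What remains is where the step leads, which is the sulfenamide `C=C(C)CN(SC)C(=O)CCC`.

The step shows a -17.1 kcal/mol reaction energy between the minima at the two ends of the path, in electronic energy at ωB97M-V/def2-TZVP//B3LYP-D3(BJ)/def2-SVP in the gas phase. The calculation also gives a -23.5 kcal/mol reaction energy between the minima at the two ends of the path, in electronic energy at B3LYP-D3(BJ)/def2-SVP in the gas phase.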